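Look first at what sits on the reacting atoms. In `CO[c:7]1[cH:2][cH:8]o[cH:3]1` a five-membered ring holds one oxygen, and a methoxy group stands on C7, next to C3. In `FC(F)(F)[CH:6]=[O:4]` the carbonyl carbon C6 bears a trifluoromethyl group and is doubly bonded to O4. What must happen to reach `CO[C:7]1=[CH:2][C@@H:8]2O[C@H:3]1[C@H:6](C(F)(F)F)[O:4]2`? C3-C6 forms and C8-O4 forms, C7-C2 rises to a double bond, and C6-O4 drops to a single bond. At the endo transition state the reacting atoms make a ring of six atoms.

How high would you put the climb, with nothing but these drawings? The forecaster reasoned that the methoxy group pushes electron density toward C3 and that the trifluoromethyl group makes C6 very receptive. That pairing should bring the barrier down. Against it, the forecaster argued that the ring has to give up its special stabilisation and that a carbonyl double bond is costly to open. It therefore expected a barrier of middling height. The reaction energy should come out negative by a small margin, because the forecaster thought that the two new single bonds only slightly outweigh what is given up.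

Before any number, you need the convention: barriers are counted from the separated molecules; unless something else is named they are given in electronic energy, in the gas phase, at ωB97M-V/def2-TZVP//B3LYP-D3(BJ)/def2-SVP. For this saddle point the calculation gives an 8.5 kcal/mol barrier in electronic energy above the separated molecules at ωB97M-V/def2-TZVP//B3LYP-D3(BJ)/def2-SVP in the gas phase. On the height of the climb, the blind forecast of 16.0 kcal/mol for the barrier in electronic energy above the separated molecules at ωB97M-V/def2-TZVP//B3LYP-D3(BJ)/def2-SVP in the gas phase came out 7.5 kcal/mol too high. Across the whole step you have a -12.2 kcal/mol reaction energy in electronic energy between the separate, relaxed molecules of the two sides at ωB97M-V/def2-TZVP//B3LYP-D3(BJ)/def2-SVP in the gas phase. The blind forecast of -10.0 kcal/mol for the reaction energy in electronic energy between the separate, relaxed molecules of the two sides at ωB97M-V/def2-TZVP//B3LYP-D3(BJ)/def2-SVP in the gas phase came out 2.2 kcal/mol too high.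

Is that the only number you may call the barrier? Walk through the kinds of energy. Zero-point energy is the vibrational energy that a molecule keeps even in its lowest vibrational state. With it you obtain a 10.4 kcal/mol barrier in electronic energy with zero-point energy above the separated molecules at ωB97M-V/def2-TZVP//B3LYP-D3(BJ)/def2-SVP in the gas phase. The next kind yields a 9.5 kcal/mol barrier in enthalpy above the separated molecules at ωB97M-V/def2-TZVP//B3LYP-D3(BJ)/def2-SVP in the gas phase. Then comes a 24.6 kcal/mol barrier in free energy (harmonic, 1 atm) above the separated molecules at ωB97M-V/def2-TZVP//B3LYP-D3(BJ)/def2-SVP in the gas phase. Change the standard state and you read a 22.7 kcal/mol barrier in free energy (harmonic, 1 M) above the separated molecules at ωB97M-V/def2-TZVP//B3LYP-D3(BJ)/def2-SVP in the gas phase. Treat the low modes differently and the same saddle point shows a 22.9 kcal/mol barrier in free energy (low modes after Grimme, 1 M) above the separated molecules at ωB97M-V/def2-TZVP//B3LYP-D3(BJ)/def2-SVP in the gas phase.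

And from where do you count? Move the starting point of the count and you find a 13.1 kcal/mol barrier in electronic energy above the complex of the two partners at ωB97M-V/def2-TZVP//B3LYP-D3(BJ)/def2-SVP in the gas phase.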